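What happens to this silyl-substituted bicyclic compound in its one reaction step, which bonds change, and how high is the climb?

That is a good question, and the place to begin is the drawing itself: `C[Si](C)(C)[C:3]1=[CH:1][C@H:4]2[CH:9]=[CH:8][C@@H:6]1[CH2:10][CH2:5]2>>C[Si](C)(C)[c:3]1[cH:1][cH:4][cH:9][cH:8][cH:6]1.[CH2:10]=[CH2:5]`. Read the left side atom by atom. The trimethylsilyl group sits on C3, and C3 carries a double bond to C1. C3 is also bonded to the bridgehead C6, so the silyl group stands right next to a bridgehead. C1 joins C3 to the second bridgehead, C4. Three bridges link the two bridgeheads: C3 and C1 on one side, C8 and C9 with their double bond on another, and the saturated pair C10 and C5 on the third. C10 hangs on C6, and C5 hangs on C4. Only hydrogen sits on the other ring atoms, so the silyl group is the one substituent in the molecule.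

Now compare the right side. The drawing shows no other reagent: one molecule goes in and two come out. Two bonds must break, C4-C5 and C6-C10. Each bridgehead thus loses its bond to the saturated bridge and keeps its two ring neighbours. C10-C5 rises to a double bond, and that pair leaves as ethylene, `C=C`. The six carbons C3, C1, C4, C9, C8 and C6 stay behind as one ring, the arene `C[Si](C)(C)[c:3]1[cH:1][cH:4][cH:9][cH:8][cH:6]1`, with the silyl group still on C3. Keep the two breaking bonds in view from here on.

As drawn, from left to right, this step is a retro-Diels-Alder loss of an alkene from a bicyclooctadiene to an arene.

What would one foresee from the structures alone? The forecaster reasoned that C4-C5 and C6-C10 would break in one motion. The forecaster expected the arene ring taking shape to lower the transition state. It guessed the height of the barrier on that reasoning. The forecaster reasoned that both bonds would have to stretch before the new ring could bring any gain, so it judged the transition state central. The forecaster thought that silicon would support partial radical or cationic character at C6 as C6-C10 stretched, which is probably mistaken, since silicon on the middle carbon of the allyl unit C6-C3-C1 is poorly placed to help. It assumed that C4-C5 would have no such help, which is probably also mistaken, since such character at C4 can spread to the silyl-bearing C3. It concluded that C6-C10 would run ahead of C4-C5 on a single-stage path with no intermediate.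

Now turn to the calculation, and take its conventions once. Barriers are counted from the minimum at the reactant end of the path; unless something else is named they are given in electronic energy, in the gas phase, at B3LYP-D3(BJ)/def2-SVP. Bond orders are Wiberg bond orders in the IAO basis.

How many stages does the path have? The blind forecast that the path would run in one stage holds: the path has a single stage.

Where, then, is the saddle point? The transition state lies at 44% of the stretch of the path in which the bonds change. The two breaking bonds are what to look at there, so keep your eye on their lengths and orders. 44% into the stretch of the path in which the bonds change, the electronic energy at B3LYP-D3(BJ)/def2-SVP in the gas phase stands at 29.7 kcal/mol above the minimum at the reactant end of the path; C4-C5 is 2.12 Å long (bond order 0.46), C6-C10 is 2.10 Å long (0.48). The blind forecast that the transition state would be central holds: judged by how far the bond changes have come, the transition state is central.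

Now for the climb itself. The calculation gives a 29.7 kcal/mol barrier in electronic energy above the minimum at the reactant end of the path at B3LYP-D3(BJ)/def2-SVP in the gas phase. Beside it stands a 36.1 kcal/mol barrier in electronic energy above the minimum at the reactant end of the path at ωB97M-V/def2-TZVP//B3LYP-D3(BJ)/def2-SVP in the gas phase. On the height of the climb, the blind forecast of 36.0 kcal/mol for the barrier in electronic energy above the minimum at the reactant end of the path at B3LYP-D3(BJ)/def2-SVP in the gas phase lies 6.3 kcal/mol over the calculated value.

Do the two bonds change together or one after the other? As for the sequence, the blind forecast that C6-C10 would change before C4-C5 along the path does not hold: along the path C4-C5 and C6-C10 change together. Bond by bond, C4-C5 reaches half of its change at 43% of the stretch of the path in which the bonds change, and C6-C10 reaches half of its change at 44% of that stretch.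

Next, go on past the saddle point and look again at the same two bonds. Ask how much of each remains there, and what the energy has become.

77% into the stretch of the path in which the bonds change, the electronic energy at B3LYP-D3(BJ)/def2-SVP in the gas phase stands at 18.6 kcal/mol above the minimum at the reactant end of the path; C4-C5 is 2.43 Å long (bond order 0.12), C6-C10 is 2.42 Å long (0.13). The point at 77% of that stretch is not the path's end: its energy stands 22.6 kcal/mol above the minimum at the product end of the path. The step has a reaction energy in electronic energy between the minima at the two ends of the path at B3LYP-D3(BJ)/def2-SVP in the gas phase that comes to -4.0 kcal/mol.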